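`COC(=O)[C:1]1=[C:4]([N+](=O)[O-])[C@H:8]2O[C@@H:6]1[CH:3]=[CH:9]2`

The bonds in question are C8-C4 and C6-C1, both present on the left of `COC(=O)[C:1]1=[C:4]([N+](=O)[O-])[C@H:8]2O[C@@H:6]1[CH:3]=[CH:9]2>>COC(=O)[C:1]#[C:4][N+](=O)[O-].o1[cH:8][cH:9][cH:3][cH:6]1` and both absent on the right.

The step drawn here, read from left to right, is a retro-Diels-Alder loss of an alkyne from a 7-oxanorbornadiene to a furan.

The molecule on the left is bicyclic: a six-membered carbon ring in which two opposite carbons are spanned by a single bridging oxygen atom. In that ring, C1 and C4 are joined by a double bond, and so are C3 and C9. The two bridged carbons are C6, bonded to C1 and C3, and C8, bonded to C4 and C9; each of them carries one hydrogen. C1 bears the methyl ester group and C4 the nitro group, while C3 and C9 each bear one hydrogen. On the right stand two separate molecules. One is an open-chain alkyne with the methyl ester group on C1 and the nitro group on C4. The other is furan, a five-membered ring of one oxygen and four carbons. Its carbons run C8, C9, C3, C6, and the oxygen joins C6 to C8. No bond on the right joins atoms that were unbonded on the left. C1-C4 rises to a triple bond. C8-C9 and C3-C6 each rise to a double bond, and C9-C3 drops to a single bond.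

Both levels are run on one set of geometries, from B3LYP-D3(BJ)/def2-SVP; the comparison is of electronic energies in the gas phase; reaction energies are differences between the separate, relaxed molecules of the two sides. For this step the calculation gives a reaction energy of 21.9 kcal/mol at B3LYP/def2-SVP and of 30.5 kcal/mol at B3LYP-D3(BJ)/def2-SVP: a shift of +8.6 kcal/mol. Among the 242 steps counted for this class, the shift has its median at +7.0 kcal/mol; +5.5 kcal/mol to +10.2 kcal/mol holds eight of ten; this step, one of those counted, lies inside that span. For a further step of this class, its reaction energy at B3LYP/def2-SVP plus 7.0 kcal/mol stands for the one at B3LYP-D3(BJ)/def2-SVP, with a margin of 3.2 kcal/mol (how far the span above reaches from its median); such a margin covers the move from one level to the other and says nothing of the error left at the second. For this step the rule yields 21.9 kcal/mol plus 7.0 kcal/mol, that is 28.9 kcal/mol; the calculation at B3LYP-D3(BJ)/def2-SVP has 30.5 kcal/mol; the difference, 1.6 kcal/mol, is inside the margin.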